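Let us stand at the board and read what is drawn before we touch any number. One partner is `C[C:7](C)=[C:4](N)[CH3:6]`. C4 carries the amino group and a methyl carbon, C6, and the double bond joins C4 to C7, which carries two methyl groups of its own. H6 is one of the three hydrogens on C6. The other partner is formaldehyde, `[O:9]=[CH2:1]`, with O9 doubly bonded to C1 and nothing else on C1 but its two hydrogens. The whole step as drawn is `C[C:7](C)=[C:4](N)[CH3:6].[O:9]=[CH2:1]>>C[C:7]1(C)[C:4](N)([CH2:1][OH:9])[CH2:6]1`.

Reading across the arrow, we count three bonds that form, C4-C1, C7-C6 and O9-H6, and one that breaks, C6-H6. C1-O9 drops to a single bond, and so does C4-C7. The drawn product has a three-membered ring of C4, C6 and C7. C4 keeps its amino group and now also carries the carbon of the former formaldehyde, with the former H6 sitting on O9. C7 keeps its two methyl groups. C6 ends up bonded to both C4 and C7. The reacting atoms form a ring of six atoms at the transition state.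

What would one expect from the structures alone? The forecaster reasoned that a carbonyl addition, a hydrogen transfer and a three-membered ring closure would have no low-energy concerted route, and it guessed a figure for the barrier from that. From the structures one would expect the amino group on C4 to make the double bond to C7 electron rich. The forecaster expected those pi electrons to start building C4-C1 toward the electrophilic formaldehyde carbon. It reasoned that this would be the easiest piece of the motion, and it expected O9-H6 to begin only behind C4-C1. H6 should then move over to the oxygen, and C6 should close onto C7 in a coupled motion. The forecaster pictured a path in two stages: C4-C1 bonding should come in the first, and the hydrogen and the ring should close up in the second. The forecaster concluded that all this heavy-atom reorganization would place the transition state late.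

Now we walk the path from the reactant end, and we agree on our terms. Energies are given in electronic energy at B3LYP-D3(BJ)/def2-SVP in the gas phase, unless something else is named, and a barrier is counted from the complex of the two partners. Throughout, bond orders are Wiberg bond orders in the IAO basis.

We draw four dashed lines on the board, for C7-C6, O9-H6, C4-C1 and C6-H6, and at each stop we read a length and a bond order for every one of them. 5% into the stretch of the path in which the bonds change, the electronic energy at B3LYP-D3(BJ)/def2-SVP in the gas phase stands at 35.8 kcal/mol above the complex of the two partners; C7-C6 is 2.41 Å long (bond order 0.02), O9-H6 is 2.02 Å long (0.02), C4-C1 is 2.19 Å long (0.19), C6-H6 is 1.10 Å long (0.92).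

Do the four bonds change together or one after the other? We can put that question to each bond in turn, starting with the pair at the two ends of the hydrogen's journey and the new carbon-carbon link to C1. C4-C1 is half changed at 33% of the stretch of the path in which the bonds change, and C6-H6 is half changed at 59% of that stretch. The two remaining lines on the board are the ones that end on O9 and on C7. O9-H6 is half changed at 60% of that stretch, and C7-C6 is half changed at 62% of that stretch. Along the path C6-H6 lags behind C4-C1, and along the path C7-C6 lags behind C4-C1. On the sequence: the blind forecast that C4-C1 would change before O9-H6 along the path holds: along the path C4-C1 changes before O9-H6. The forecast that the path would run in two stages does not hold: the path runs in one stage.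

Where, then, does the transition state lie on this stretch? The transition state lies at 56% of the stretch of the path in which the bonds change. The blind forecast that the transition state would be late does not hold: judged by how far the bond changes have come, the transition state is central. We read the same four dashed lines once more at that spot. 56% into the stretch of the path in which the bonds change, the electronic energy at B3LYP-D3(BJ)/def2-SVP in the gas phase stands at 60.4 kcal/mol above the complex of the two partners; C7-C6 is 2.21 Å long (bond order 0.33), O9-H6 is 1.42 Å long (0.30), C4-C1 is 1.65 Å long (0.80), C6-H6 is 1.26 Å long (0.60). The point at 56% of that stretch is not the path's end: its energy stands 61.3 kcal/mol above the minimum at the product end of the path. The step carries a reaction energy in electronic energy between the minima at the two ends of the path at B3LYP-D3(BJ)/def2-SVP in the gas phase that comes to -0.9 kcal/mol.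

How do the bonds stand against one another at the saddle point? At the transition state, C4-C1 is further along than C7-C6, and C7-C6, O9-H6 and C6-H6 are about equally far along at the transition state.

How high is the climb to the transition state? The calculation finds a barrier in electronic energy above the complex of the two partners at B3LYP-D3(BJ)/def2-SVP in the gas phase that comes to 60.4 kcal/mol. Beside it stands a barrier in electronic energy above the complex of the two partners at ωB97M-V/def2-TZVP//B3LYP-D3(BJ)/def2-SVP in the gas phase that comes to 62.6 kcal/mol. As for the height, the blind forecast of 55.0 kcal/mol for the barrier in electronic energy above the complex of the two partners at B3LYP-D3(BJ)/def2-SVP in the gas phase came out 5.4 kcal/mol too low.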